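The reaction as drawn, `C[C:6]#[N+:7][N-:3]c1ccccc1.CS[C:1]#[C:4]C>>CS[c:1]1[n:3](-c2ccccc2)[n:7][c:6](C)[c:4]1C`, places a methyl group on C6 and a phenyl group on N3, the two end atoms of the nitrile imine `C[C:6]#[N+:7][N-:3]c1ccccc1`, and a methylsulfanyl group on C1 and a methyl group on C4, the two carbons of the alkyne `C[C:4]#[C:1]SC`. The step drawn here, read from left to right, is a 1,3-dipolar cycloaddition of a nitrile imine to an alkyne. Within the nitrile imine, C6 is triply bonded to N7, N7 carries a formal positive charge, and N3, singly bonded to N7, carries a formal negative charge. The alkyne has no formal charges; its C1 and C4 are joined by a triple bond, and the sulfur of the methylsulfanyl group is the atom bound to C1. The two alkyne carbons carry different groups, as do the two ends of the nitrile imine. Two bonds are new on the product side: C6-C4 forms and N3-C1 forms. No bond of either reactant is gone from the product side. C6-N7 and C4-C1 are triple bonds in the reactants and ring bonds in the product. The product `CS[c:1]1[c:4](C)[c:6](C)[n:7][n:3]1-c1ccccc1` has one new five-membered ring, built from three carbons and two nitrogens. Read round this ring, its atoms are C1, N3, N7, C6 and C4. The carbon bearing the methylsulfanyl group and the nitrogen bearing the phenyl group are directly bonded in the product, as are the two carbons bearing methyl groups. N7 carries no substituent, and the product has no formal charges. Each reaction energy is taken between the separate, relaxed molecules of the two sides; the geometries come from B3LYP-D3(BJ)/def2-SVP and stay the same at both levels; all energies are electronic energies in the gas phase. For this step the calculation gives a reaction energy of -104.1 kcal/mol at B3LYP-D3(BJ)/def2-SVP and of -95.6 kcal/mol at B3LYP-D3(BJ)/def2-TZVP, a shift of +8.5 kcal/mol. Over 384 counted steps of this class, the shift has a median of +8.7 kcal/mol, eight of ten from +7.9 kcal/mol to +10.2 kcal/mol; this step is among those counted and lies inside that span. Given a further step of the class, its reaction energy at B3LYP-D3(BJ)/def2-SVP plus 8.7 kcal/mol stands for the one at B3LYP-D3(BJ)/def2-TZVP, give or take 1.5 kcal/mol (how far that span reaches from its median); what the margin covers is the shift's spread among the counted steps, not the error of either level. This step by the rule: -104.1 kcal/mol plus 8.7 kcal/mol comes to -95.4 kcal/mol; the calculation at B3LYP-D3(BJ)/def2-TZVP has -95.6 kcal/mol, 0.2 kcal/mol away, inside the margin.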